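I look at the bonds to make and break. In `COC[C:8](=[CH2:9])[N-:3][N+:6]#[C:1]C>>COC[C:8]1=[N:3][N:6]=[C:1](C)[CH2:9]1`, C1-C9 forms. No bond is drawn as breaking. This is one molecule going to one molecule, with no atom gained or lost.

I read the left side atom by atom. C8 carries the methoxymethyl group. C8 also has a double bond to C9, which is a methylene end. C8 is joined to N3, and N3 bears the formal negative charge. N3 is joined to N6, and N6 bears the formal positive charge. N6 has a triple bond to C1. C1 carries a methyl group. So the chain runs C9, C8, N3, N6, C1, and C1-C9 joins its two ends.

The molecule on the right has a five-membered ring and no formal charges. On that side C8, N3, N6, C1 and C9 make up the ring, in that order. C1 keeps its methyl group, and C8 keeps the methoxymethyl group.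

I go through the other drawn bonds. C8-C9 drops to a single bond. N3-C8 rises to a double bond. C1-N6 is triple on the left and double on the right. N3-N6 is single on both sides.

The step drawn here, read from left to right, is a 1,5-electrocyclisation of an N-vinyl nitrile imine.

Now I walk the path from the reactant end. I need energies and bond orders for that. Unless something else is named, an energy here is an electronic energy at B3LYP-D3(BJ)/def2-SVP in the gas phase, and a barrier is counted from the minimum at the reactant end of the path. By bond order is meant the Wiberg bond order in the IAO basis.

Where does the transition state lie? The transition state comes at 29% of the stretch of the path in which the bonds change.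

I look at C1-C9 at that point. 29% into the stretch of the path in which the bonds change, the electronic energy at B3LYP-D3(BJ)/def2-SVP in the gas phase stands at 17.4 kcal/mol above the minimum at the reactant end of the path; C1-C9 is 2.41 Å long (bond order 0.33).

How high is the barrier? The calculation finds a 17.4 kcal/mol barrier in electronic energy above the minimum at the reactant end of the path at B3LYP-D3(BJ)/def2-SVP in the gas phase. Right beside it stands a 14.2 kcal/mol barrier in electronic energy above the minimum at the reactant end of the path at ωB97M-V/def2-TZVP//B3LYP-D3(BJ)/def2-SVP in the gas phase.

How far has the bond change come at the transition state? Judged by how far the bond change has come at the transition state, 26% (under 40% early, over 60% late), the transition state is early; the per cent of the stretch says where it lies on the way, which is another measure.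

The path has a single stage.

I stay with C1-C9. Which place marks the middle of its change? C1-C9 reaches half of its change at 48% of the stretch of the path in which the bonds change.

Then I check C1-C9 again. 97% into the stretch of the path in which the bonds change, the electronic energy at B3LYP-D3(BJ)/def2-SVP in the gas phase stands at 24.5 kcal/mol below the minimum at the reactant end of the path; C1-C9 is 1.66 Å long (bond order 0.95).

The point at 97% of that stretch is not the path's end: its energy stands 15.0 kcal/mol above the minimum at the product end of the path. The calculation gives a reaction energy of -39.5 kcal/mol in electronic energy between the minima at the two ends of the path at B3LYP-D3(BJ)/def2-SVP in the gas phase. On the same geometries the more reliable ωB97M-V/def2-TZVP gives this step a reaction energy of -50.7 kcal/mol.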